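Here is the reaction on the board: `CC[C@]1(C(=O)OC)C[C@H:8]2[CH:5]=[CH:6][C@@H:7]1[C:9](=O)[O:1]2>>O=[C:9]=[O:1].CC[C@]1(C(=O)OC)C[CH:8]=[CH:5][CH:6]=[CH:7]1`. Take the reactant and look around the reacting atoms. What do you see? A bicycle: a six-membered carbon ring spanned by a two-atom bridge, and that bridge is a ring ester. The bridge runs from C7 through the carbonyl carbon C9 and the ring oxygen O1 to C8. Each of C7 and C8 carries one hydrogen. Next to C7 stands the quaternary carbon, which bears the ethyl group and the methyl ester group. Next to C8 stands the ring methylene, which links it to that same quaternary carbon. The remaining two ring atoms, C5 and C6, carry the ring's double bond, with C5 bonded to C8 and C6 bonded to C7.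

What must change to get from the left side to the right? Look at the bridge. C7-C9 breaks and C8-O1 breaks, and those are the two bonds that break. O1-C9 rises to a double bond, and the bridge leaves as carbon dioxide. And what becomes of the carbon ring? C7-C6 rises to a double bond, C5-C8 rises to a double bond, and C6-C5 drops to a single bond. You are left with a six-membered ring holding two conjugated double bonds, running from C8 to C7. The quaternary carbon keeps its ethyl and ester groups, and its own bonds stay as drawn.

How high is the barrier to this loss of carbon dioxide? Energies are electronic, at B3LYP-D3(BJ)/def2-SVP; the barrier is counted from the minimum at the reactant end of the path; each number in a solvent rests on single points at the gas-phase geometries and is set against the gas phase; 0.5 kcal/mol or less counts as about the same. For this step the calculation finds a barrier of 31.2 kcal/mol in the gas phase. In the conductor-like model acetonitrile lowers the barrier by 2.2 kcal/mol and toluene lowers it by 1.1 kcal/mol. In SMD acetonitrile lowers the barrier by 1.8 kcal/mol and toluene lowers it by 0.8 kcal/mol. The conductor-like model and SMD lie within 0.5 kcal/mol of each other in the barrier, for each solvent. The charges are IAO charges. The labelled atoms are, as drawn, the bridgeheads C7 and C8, the ring alkene carbons C5 and C6, and the bridge atoms C9 and O1; at them C7-C9 and C8-O1 break, C7-C6, C5-C8 and O1-C9 rise to double bonds, and C6-C5 drops to a single bond. The labelled atoms bear about as much charge, whatever its sign, at the transition state as at the reactant end of the path. Of every 100 steps computed alike whose labelled atoms bear about as much charge, signs aside, at the transition state, acetonitrile in the conductor-like model lowers the barrier in 47, leaves it about the same in 35 and raises it in 18: this step is one of the 47 with the lower barrier; in SMD acetonitrile lowers this step's barrier.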